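`COC(=O)c1cccc([C:8]#[N+:1][S-:9])c1.C[CH:2]=[CH2:4]>>COC(=O)c1cccc([C:8]2=[N:1][S:9][C@H:2](C)[CH2:4]2)c1`

`COC(=O)c1cccc([C:8]#[N+:1][S-:9])c1.CO[CH:2]=[CH2:4]>>COC(=O)c1cccc([C:8]2=[N:1][S:9][C@H:2](OC)[CH2:4]2)c1`

Each of the two reactions drawn here, read from left to right, is a 1,3-dipolar cycloaddition of a nitrile sulfide to an alkene.

Both reactions start from the same nitrile sulfide, and both use an alkene with a bare methylene end. The nitrile sulfide is a benzene ring with two groups meta to each other: an ester group and the chain C8, N1, S9. That chain is drawn with a triple bond C8-N1, a positive charge on N1 and a negative charge on S9. The ester group stays as drawn from start to finish. The alkene of the methyl member is propene, and the alkene of the methoxy member is methyl vinyl ether. In each, C4 is the methylene end and C2 is the other alkene carbon. Two bonds form in both members: C8-C4 forms, tying the nitrile carbon to the methylene end, and S9-C2 forms, tying the sulfur to the other alkene carbon. C4-C2 drops to a single bond, and C8-N1 is drawn as a double bond in the product. The one group that changes sits directly on C2, an atom that takes one of the new bonds: a methyl group in the methyl member, and a methoxy group, attached through its oxygen, in the methoxy member. Each product is a five-membered ring of C8, N1, S9, C2 and C4, with the aryl ring on C8 and a stereocentre at C2.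

The numbers compared are electronic energies in the gas phase; either member's barrier starts from the separated molecules; two barriers that lie 1.0 kcal/mol or less apart count as too close to call; one set of geometries, from B3LYP-D3(BJ)/def2-SVP, serves both levels.

For the methyl member the barrier at B3LYP-D3(BJ)/def2-SVP is 4.8 kcal/mol, for the methoxy member it is 3.3 kcal/mol; the gap is 1.5 kcal/mol, and the lower barrier is the methoxy member's.

The methyl member comes to a barrier of 7.2 kcal/mol at B3LYP-D3(BJ)/def2-TZVP, the methoxy member to one of 5.9 kcal/mol: the methoxy member has the lower barrier, by 1.3 kcal/mol.

The methyl member's barrier moves by +2.4 kcal/mol from B3LYP-D3(BJ)/def2-SVP to B3LYP-D3(BJ)/def2-TZVP, the methoxy member's by +2.6 kcal/mol; the gap, the methoxy member's barrier less the methyl member's, goes from -1.5 kcal/mol to -1.3 kcal/mol: a move of 0.2 kcal/mol.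

Taking the counted pairs of the class together, 522 pairs of 364 reactions, by size, the median move is 2.7 kcal/mol for a barrier and 0.4 kcal/mol for a gap, and eight gaps of ten move by 0.8 kcal/mol or less; the order that is called at B3LYP-D3(BJ)/def2-SVP, in 284 pairs, stands at B3LYP-D3(BJ)/def2-TZVP in 254, is turned round in none and is too close to call in 30; this pair is one of those counted.

With a further pair of the class in view, the gap at B3LYP-D3(BJ)/def2-TZVP is estimated as the gap at B3LYP-D3(BJ)/def2-SVP, plus or minus 0.8 kcal/mol in eight cases of ten; a single barrier is another matter: its median move, 2.7 kcal/mol, is at least twice the gap's, 0.4 kcal/mol; none of these numbers says how accurate either level is.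

With 0.2 kcal/mol, the move of this pair's gap lies within the allowance of 0.8 kcal/mol; the methoxy member has the lower barrier at B3LYP-D3(BJ)/def2-SVP and at B3LYP-D3(BJ)/def2-TZVP alike: the order holds.

How often such an estimate holds was counted on some computed cases of the class; for further cases it may hold less often.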